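Two bonds have to be made in `[CH2:5]=[S+:8][O-:6].C=CC(=O)[CH:1]=[CH2:9]>>C=CC(=O)[C@@H:1]1[CH2:5][S:8][O:6][CH2:9]1`: C5-C1 and O6-C9. What has to give way for them? As drawn, C5-S8 drops to a single bond, C1-C9 drops to a single bond, and no bond breaks outright. C1 carries the carbonyl group, and the second vinyl group on the carbonyl carbon stays as drawn. As drawn, from left to right, this step is a 1,3-dipolar cycloaddition of a sulfine (a thiocarbonyl oxide) to an alkene.

Where does the path pass between the two sides? The saddle point and the minima on both sides were optimised at B3LYP-D3(BJ)/def2-SVP in the gas phase, and every other level named here is a single point on those geometries. At that saddle point the reacting atoms form a ring of five atoms. The transition state is endo and s-cis, with the oxygen of the non-reacting carbonyl group on the same side of its bond to C1 as the double bond C1-C9.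

Two things stay open. How high is this saddle point above the separated molecules? And does one level settle that height, or does the answer differ from level to level?

Before any number, the convention has to be clear: barriers are counted from the separated molecules; unless something else is named they are given in electronic energy, in the gas phase, at B3LYP-D3(BJ)/def2-SVP. The geometry's own level comes first, and the calculation gives a barrier in electronic energy above the separated molecules at B3LYP-D3(BJ)/def2-SVP in the gas phase that comes to 4.3 kcal/mol. Is that height the same elsewhere? Three single points answer. The first brings a barrier in electronic energy above the separated molecules at B3LYP/6-31G(d)//B3LYP-D3(BJ)/def2-SVP in the gas phase that comes to 12.4 kcal/mol. The second returns a barrier in electronic energy above the separated molecules at M06-2X/6-31G(d)//B3LYP-D3(BJ)/def2-SVP in the gas phase that comes to 6.7 kcal/mol. The third arrives at a barrier in electronic energy above the separated molecules at ωB97M-V/def2-TZVP//B3LYP-D3(BJ)/def2-SVP in the gas phase that comes to 15.2 kcal/mol.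

Now the other end of the step: what separates the product `C=CC(=O)[C@H]1COSC1` from the two reactants `C=[S+][O-]` and `C=CC(=O)C=C`? In the calculation the geometry's own level brings a reaction energy of -43.7 kcal/mol in electronic energy between the separate, relaxed molecules of the two sides at B3LYP-D3(BJ)/def2-SVP in the gas phase. The first single point yields a reaction energy of -36.5 kcal/mol in electronic energy between the separate, relaxed molecules of the two sides at B3LYP/6-31G(d)//B3LYP-D3(BJ)/def2-SVP in the gas phase. The second comes out with a reaction energy of -52.3 kcal/mol in electronic energy between the separate, relaxed molecules of the two sides at M06-2X/6-31G(d)//B3LYP-D3(BJ)/def2-SVP in the gas phase. The third ends at a reaction energy of -34.9 kcal/mol in electronic energy between the separate, relaxed molecules of the two sides at ωB97M-V/def2-TZVP//B3LYP-D3(BJ)/def2-SVP in the gas phase.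

How wide is the gap between each single point and the geometry's own level for the barrier? That question needs one number per level, taken in the same order. For the first, set against B3LYP-D3(BJ)/def2-SVP, B3LYP/6-31G(d)//B3LYP-D3(BJ)/def2-SVP raises the barrier, counted from the separated molecules, by 8.1 kcal/mol, both in electronic energy in the gas phase. For the second, set against B3LYP-D3(BJ)/def2-SVP, M06-2X/6-31G(d)//B3LYP-D3(BJ)/def2-SVP raises the barrier, counted from the separated molecules, by 2.5 kcal/mol, both in electronic energy in the gas phase. For the third, set against B3LYP-D3(BJ)/def2-SVP, ωB97M-V/def2-TZVP//B3LYP-D3(BJ)/def2-SVP raises the barrier, counted from the separated molecules, by 10.9 kcal/mol, both in electronic energy in the gas phase.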